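`[CH2:6]=[S+:5][O-:3].C[C:1](C)=[CH:8]C(F)(F)F>>C[C:1]1(C)[O:3][S:5][CH2:6][C@@H:8]1C(F)(F)F`

`[CH2:6]=[S+:5][O-:3].C[C:1](C)=[CH:8]C=O>>C[C:1]1(C)[O:3][S:5][CH2:6][C@H:8]1C=O`

The pair shown is made of two reactions of a single class: from left to right as drawn, a 1,3-dipolar cycloaddition of a sulfine (a thiocarbonyl oxide) to an alkene each time.

The same sulfine stands on the left-hand side of the trifluoromethyl member and of the formyl member: the methylene carbon C6 is double-bonded to S5, and S5, with a formal positive charge, is singly bonded to O3, with a formal negative charge. Its partner on that side is in each case an alkene with the double bond C8-C1, where C1 carries two methyl groups. On the right-hand side of each reaction stands a single neutral molecule, a five-membered ring that runs through C1, O3, S5, C6 and C8. Two bonds form, C6-C8 and O3-C1. C6-S5 drops to a single bond, and C8-C1 drops to a single bond. The formal charges on S5 and O3 are gone. The one group changed is the group on C8: a trifluoromethyl group in the trifluoromethyl member, a formyl group in the formyl member. On the left-hand side this group sits on an alkene carbon, C8. On the right-hand side it sits on the same atom, now a ring carbon, and so stands directly on an atom whose bonds change.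

Which member has the lower, that is the more negative, reaction energy is said only for differences above 1.0 kcal/mol; structures are not part of the comparison: reactants and products are those optimised at B3LYP-D3(BJ)/def2-SVP for both levels; only the level changes; the reaction energies stay electronic and in the gas phase; for both members the reaction energy is taken between the separate, relaxed molecules of the two sides, right-hand side less left-hand side.

At M06-2X/def2-TZVP the trifluoromethyl member shows a reaction energy of -39.7 kcal/mol, the formyl member one of -36.7 kcal/mol, so that the trifluoromethyl member lies 3.0 kcal/mol lower.

The trifluoromethyl member has a reaction energy of -38.6 kcal/mol at ωB97M-V/def2-TZVP, the formyl member one of -35.5 kcal/mol, so that the trifluoromethyl member lies 3.1 kcal/mol lower.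

On paper, the formyl member's reaction forwards and the trifluoromethyl member's backwards add up to an exchange, whose energy is the formyl member's reaction energy less the trifluoromethyl member's.

The trifluoromethyl member's reaction energy shifts by +1.1 kcal/mol between M06-2X/def2-TZVP and ωB97M-V/def2-TZVP; the formyl member's shifts by +1.2 kcal/mol; with its sign, the difference is +3.0 kcal/mol before and +3.1 kcal/mol after the change, 0.1 kcal/mol apart.

In this class, where 480 pairs of 376 reactions are counted, this change of level shifts a reaction energy by 0.6 kcal/mol and the difference within a pair by 0.3 kcal/mol, median sizes; in eight pairs out of ten the difference changes by at most 0.7 kcal/mol; a lower member can be named at M06-2X/def2-TZVP in 354 pairs: at ωB97M-V/def2-TZVP the same member is lower in 334, the other in none, and the call is too close in 20; this pair was itself counted.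

If the pair is a new one of this class, no correction is applied: the difference at M06-2X/def2-TZVP is taken over at ωB97M-V/def2-TZVP, and eight times out of ten that misses by 0.7 kcal/mol or less; of the 354 ranked pairs the ranking survives in 334; the 0.3 kcal/mol of a difference compares with 0.6 kcal/mol for a reaction energy on its own: at least double; the accuracy of either level is not what these counts test.

This pair: a change of 0.1 kcal/mol in the difference, within the 0.7 kcal/mol that covers eight pairs in ten; the ranking is the same both times: the trifluoromethyl member lies lower at M06-2X/def2-TZVP and at ωB97M-V/def2-TZVP.

How often such an estimate holds was counted on some computed cases of the class; for further cases it may hold less often.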